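Look at the step as drawn, `CO[C:3](=[CH2:6])[O:1][CH2:8][C:9](c1ccc([N+](=O)[O-])cc1)=[CH2:5]>>CO[C:3]([CH2:6][CH2:5][C:9](c1ccc([N+](=O)[O-])cc1)=[CH2:8])=[O:1]`: C6-C5 has to form and O1-C8 has to break. What else can you read off the two structures? C3-O1 rises to a double bond and C8-C9 rises to a double bond, while C6-C3 drops to a single bond and C9-C5 drops to a single bond. In the reactant, C3 carries the methoxy group and C9 carries the nitrophenyl ring; in the product, C3 belongs to the ester group and C9 still carries that ring. As drawn, from left to right, this step is a Claisen-type [3,3]-sigmatropic rearrangement of an allyl vinyl or allyl aryl ether, sulfide or amine. At the saddle point the reacting atoms form a ring of six atoms, and its shape is a chair.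

Where does the geometry come from? The saddle point and the minima on both sides were optimised at B3LYP-D3(BJ)/def2-SVP, and each of the other levels you meet today is a single point on those geometries. Two questions are open for you. How high is this barrier at each level, and how far apart do the numbers lie from one level to the next?

To begin, here the level is B3LYP-D3(BJ)/def2-SVP in the gas phase, energies are told in electronic energy and a barrier is measured from the reactant at its lowest located minimum, save where something else is named. What does the geometry's own level give? The calculation arrives at a barrier of 18.2 kcal/mol at B3LYP-D3(BJ)/def2-SVP in the gas phase, in electronic energy, above the reactant at its lowest located minimum. Now take the other levels, one name after another. The next single point brings a barrier of 22.8 kcal/mol at M06-2X/def2-TZVP//B3LYP-D3(BJ)/def2-SVP in the gas phase, in electronic energy, above the reactant at its lowest located minimum. Then comes a barrier of 18.5 kcal/mol at PBE0-D3(BJ)/def2-TZVP//B3LYP-D3(BJ)/def2-SVP in the gas phase, in electronic energy, above the reactant at its lowest located minimum. Three levels remain, and they share one functional name across three basis sets. The opening member of that trio brings a barrier of 23.6 kcal/mol at ωB97X-D/def2-SVP//B3LYP-D3(BJ)/def2-SVP in the gas phase, in electronic energy, above the reactant at its lowest located minimum. Beside it stands a barrier of 22.3 kcal/mol at ωB97X-D/def2-TZVP//B3LYP-D3(BJ)/def2-SVP in the gas phase, in electronic energy, above the reactant at its lowest located minimum. The trio closes with a barrier of 21.6 kcal/mol at ωB97X-D/6-311+G(d,p)//B3LYP-D3(BJ)/def2-SVP in the gas phase, in electronic energy, above the reactant at its lowest located minimum.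

Now the reaction energies, in the same sequence. The geometry's own level has a -36.0 kcal/mol reaction energy at B3LYP-D3(BJ)/def2-SVP in the gas phase, in electronic energy, between the reactant and the product, each at its lowest located minimum. The next single point has a -34.1 kcal/mol reaction energy at M06-2X/def2-TZVP//B3LYP-D3(BJ)/def2-SVP in the gas phase, in electronic energy, between the reactant and the product, each at its lowest located minimum. Then you read a -37.5 kcal/mol reaction energy at PBE0-D3(BJ)/def2-TZVP//B3LYP-D3(BJ)/def2-SVP in the gas phase, in electronic energy, between the reactant and the product, each at its lowest located minimum. The trio opens with a -38.0 kcal/mol reaction energy at ωB97X-D/def2-SVP//B3LYP-D3(BJ)/def2-SVP in the gas phase, in electronic energy, between the reactant and the product, each at its lowest located minimum. Beside it stands a -38.4 kcal/mol reaction energy at ωB97X-D/def2-TZVP//B3LYP-D3(BJ)/def2-SVP in the gas phase, in electronic energy, between the reactant and the product, each at its lowest located minimum. The trio closes with a -39.4 kcal/mol reaction energy at ωB97X-D/6-311+G(d,p)//B3LYP-D3(BJ)/def2-SVP in the gas phase, in electronic energy, between the reactant and the product, each at its lowest located minimum.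

How large is each shift against the geometry's own level? Keep the same sequence of names in front of you. To start, from B3LYP-D3(BJ)/def2-SVP to M06-2X/def2-TZVP//B3LYP-D3(BJ)/def2-SVP the barrier, counted from the reactant at its lowest located minimum, rises by 4.6 kcal/mol; both barriers are in electronic energy in the gas phase. For the second name, from B3LYP-D3(BJ)/def2-SVP to PBE0-D3(BJ)/def2-TZVP//B3LYP-D3(BJ)/def2-SVP the barrier, counted from the reactant at its lowest located minimum, moves by 0.3 kcal/mol: the two values count as about the same; both barriers are in electronic energy in the gas phase. Turning to the trio, from B3LYP-D3(BJ)/def2-SVP to ωB97X-D/def2-SVP//B3LYP-D3(BJ)/def2-SVP the barrier, counted from the reactant at its lowest located minimum, rises by 5.4 kcal/mol; both barriers are in electronic energy in the gas phase. Next, from B3LYP-D3(BJ)/def2-SVP to ωB97X-D/def2-TZVP//B3LYP-D3(BJ)/def2-SVP the barrier, counted from the reactant at its lowest located minimum, rises by 4.1 kcal/mol; both barriers are in electronic energy in the gas phase. And for the closing name, from B3LYP-D3(BJ)/def2-SVP to ωB97X-D/6-311+G(d,p)//B3LYP-D3(BJ)/def2-SVP the barrier, counted from the reactant at its lowest located minimum, rises by 3.4 kcal/mol; both barriers are in electronic energy in the gas phase.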